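`COC(=O)C[C:3]#[N+:2][S-:1].CNC(=O)[CH:9]=[CH2:7]>>CNC(=O)[C@H:9]1[C:3](CC(=O)OC)=[N:2][S:1][CH2:7]1`

`COC(=O)C[C:3]#[N+:2][S-:1].C1CC1[CH:9]=[CH2:7]>>COC(=O)C[C:3]1=[N:2][S:1][CH2:7][C@@H:9]1C1CC1`

One class holds both reactions shown: taken from left to right as drawn, either one is a 1,3-dipolar cycloaddition of a nitrile sulfide to an alkene.

One group is swapped between the two structures: the methylcarbamoyl member carries a methylcarbamoyl group on C9 of the alkene, and the cyclopropyl member carries a cyclopropyl group there. On the left-hand side of each reaction stand two separate molecules. One is the nitrile sulfide, the same in both members: a chain of S1, N2 and C3, with a positive charge on N2 and a negative one on S1, and with C3 carrying a methylene that leads to the methyl ester. The other is the alkene, with C7 as its bare methylene end and C9 as the carbon that holds the group. On the right-hand side stands one molecule, with a five-membered ring of S1, N2, C3, C9 and C7. It has two bonds that the left-hand side lacks: C3-C9 and S1-C7. No bond is gone outright. C9-C7 drops to a single bond, the triple bond C3-N2 appears as a double bond, and the two formal charges are gone. The changed group sits directly on C9, an atom whose bonds change, on both sides of each reaction. On the right-hand side, C9 is the ring carbon bonded to C3 and C7, and the group hangs off the ring there.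

Lower means more negative or less positive, and a lower member is named only where the two differ by more than 1.0 kcal/mol; both reaction energies are defined alike: the difference between the separate, relaxed molecules of the two sides, with the left-hand side subtracted; neither the kind of energy nor the medium changes: each number is an electronic reaction energy in the gas phase; the four numbers rest on the structures optimised at B3LYP-D3(BJ)/def2-SVP.

The methylcarbamoyl member has a reaction energy of -51.8 kcal/mol at B3LYP-D3(BJ)/def2-SVP, the cyclopropyl member one of -47.7 kcal/mol; the two differ by 4.1 kcal/mol, with the methylcarbamoyl member the lower.

Taken at B3LYP-D3(BJ)/def2-TZVP, the reaction energy is -47.3 kcal/mol in the methylcarbamoyl member's case and -43.8 kcal/mol in the cyclopropyl member's: a difference of 3.5 kcal/mol, and the methylcarbamoyl member lies lower.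

The difference, the cyclopropyl member's reaction energy less the methylcarbamoyl member's, is what a formal exchange would cost or give: the cyclopropyl member's reaction forwards together with the methylcarbamoyl member's backwards.

The methylcarbamoyl member's reaction energy shifts by +4.5 kcal/mol between B3LYP-D3(BJ)/def2-SVP and B3LYP-D3(BJ)/def2-TZVP; the cyclopropyl member's shifts by +3.9 kcal/mol; the difference between the two changes by 0.6 kcal/mol, from +4.1 kcal/mol to +3.5 kcal/mol.

In this class, where 1,131 pairs of 621 reactions are counted, the median sizes are 3.6 kcal/mol for the shift of a reaction energy and 0.5 kcal/mol for the change of a difference; in eight pairs out of ten the change stays at 1.1 kcal/mol or less; a lower member is named at B3LYP-D3(BJ)/def2-SVP in 879 pairs; at B3LYP-D3(BJ)/def2-TZVP that member stays lower in 820, gives way in none, and the call is too close in 59; this pair was itself counted.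

On a further pair from this class, the difference at B3LYP-D3(BJ)/def2-SVP is kept as the estimate at B3LYP-D3(BJ)/def2-TZVP, with 1.1 kcal/mol either way covering eight cases out of ten; in 820 of the 879 ranked pairs the lower member stays the same; for a single reaction energy the median shift is 3.6 kcal/mol, two times the difference's 0.5 kcal/mol or more; what is measured is the change of level, not the error of either level.

Held against that rule, this pair's difference changes by 0.6 kcal/mol, within the rule's 1.1 kcal/mol; the ranking is the same both times: the methylcarbamoyl member lies lower at B3LYP-D3(BJ)/def2-SVP and at B3LYP-D3(BJ)/def2-TZVP.

How often such an estimate holds was counted on some computed cases of the class; for further cases it may hold less often.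

With the geometries unchanged, a better level, ωB97M-V/def2-TZVP, gives reaction energies of -57.4 kcal/mol for the methylcarbamoyl member and -54.8 kcal/mol for the cyclopropyl member.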